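Two bonds change in `[H]/N=C(/N)[N@@H+:9]([O-:7])[C:3](N)=O>>[H]/N=C(/N)[NH:9][O:7][C:3](N)=O`: C3-O7 forms and N9-C3 breaks. In the reactant `[H]/N=C(/N)[N@@H+:9]([O-:7])[C:3](N)=O` the carbon C3 of the carbamoyl group is bonded to N9, which carries a formal positive charge, a hydrogen and the negatively charged oxygen O7. In the product `[H]/N=C(/N)[NH:9][O:7][C:3](N)=O` that carbon is attached to O7, and N9 and O7 are drawn neutral. N9 and O7 stay bonded to one another throughout, so C3 moves from one atom to its neighbour, and the reacting atoms form a ring of three atoms at the transition state. Which other reactions change the same two bonds, and what can be learned from them about this one?

The members of the class share this much: C3-O7 forms, and N9-C3 breaks, from one reactant molecule, in the RGD1 data set, computed anew at B3LYP-D3(BJ)/def2-SVP. Nothing else is shared by rule. The numbers of the class are counted over the 47 reactions of this class from the RGD1 data set that we have computed anew, each with a path of our own that joins its two ends.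

A sceptic asks about geometry before energy. How long are the two bonds at the saddle points of these relatives? For the breaking bond the count yields a median N9-C3 length of 1.59 Å at the transition states of the class, beside a 10th-percentile N9-C3 length of 1.53 Å. For the forming bond there is a 10th-percentile C3-O7 length of 1.65 Å. What does that say for the present case, if it is kept out of the count? For the forming bond, the class card's estimate of 1.71 Å for C3-O7 at the transition state, made without this reaction, came out 0.03 Å too short. For the breaking bond, the class card's estimate of 1.59 Å for N9-C3 at the transition state, made without this reaction, came out 0.03 Å too short. The optimised saddle point of this reaction itself has C3-O7 at 1.74 Å and N9-C3 at 1.62 Å at the transition state. Where on the path does it lie? According to the calculation, this is an early transition state.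

Now the energies, and here one must know what is being counted. Throughout, the level is ωB97M-V/def2-TZVP//B3LYP-D3(BJ)/def2-SVP in the gas phase and the energies are given in electronic energy, unless something else is named; a barrier is counted from the minimum at the reactant end of the path. What is the anchor? The relatives give a median barrier of the class of 27.2 kcal/mol in electronic energy above the minimum at the reactant end of the path. How wide is the spread around it? At one end stands a 10th-percentile barrier of the class of 18.2 kcal/mol. At the other end stands a 90th-percentile barrier of the class of 35.3 kcal/mol.

How does a median of relatives serve as a forecast for one reaction? Tested against its own calculation, the class card's estimate of 27.5 kcal/mol for the barrier in electronic energy above the minimum at the reactant end of the path at ωB97M-V/def2-TZVP//B3LYP-D3(BJ)/def2-SVP in the gas phase, made without this reaction, came out 6.1 kcal/mol too high. How does the same procedure perform across the reactions counted? The test yields a mean absolute error of 8.0 kcal/mol for the card's own estimate of the barrier in electronic energy (the median of the other members), each member left out in turn.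

What remains is the case's own result, which is a calculation and not a forecast. How high is the climb from `[H]/N=C(/N)[N@@H+:9]([O-:7])[C:3](N)=O` to the three-atom ring? The saddle point stands at a barrier of 21.4 kcal/mol in electronic energy above the minimum at the reactant end of the path at ωB97M-V/def2-TZVP//B3LYP-D3(BJ)/def2-SVP in the gas phase. And where does the path end, once C3 is attached to O7? For the step from `[H]/N=C(/N)[N@@H+]([O-])C(N)=O` to `[H]/N=C(/N)NOC(N)=O` the computed ends of the path give a reaction energy of -24.0 kcal/mol in electronic energy between the minima at the two ends of the path at ωB97M-V/def2-TZVP//B3LYP-D3(BJ)/def2-SVP in the gas phase.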